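In `C[C:8]1=[C:5](c2cccc([N+](=O)[O-])c2)[N:2](C)[C:4](=[O:1])[C:7]1=O>>C[C:8](/[C:5](c1cccc([N+](=O)[O-])c1)=[N:2]/C)=[C:7]=O.[C-:4]#[O+:1]`, the bonds to break are N2-C4 and C4-C7. The step drawn here, read from left to right, is a loss of carbon monoxide from a pyrrole-2,3-dione to an imidoylketene. The left side holds one molecule, a ring of five atoms, one nitrogen and four carbons, with two neighbouring carbonyl groups. N2 carries a methyl group and is bonded to C4 and C5. C4 is a carbonyl carbon with O1 as its oxygen, and it stands between N2 and C7. C7 is the second carbonyl carbon and is bonded to C8. C8 carries a methyl group and is double-bonded to C5. C5 carries a phenyl ring with a nitro group in the meta position. The right side holds two molecules. One is carbon monoxide, made up of C4 and O1 and drawn with a triple bond, a formal negative charge on C4 and a formal positive charge on O1. The other is an open chain that runs through N2, C5, C8 and C7 in that sequence and ends in the oxygen on C7. No pair of atoms that stands apart on the left is joined by a new bond on the right. The new features are bond orders as drawn. N2-C5 rises to a double bond, the imine unit of the chain. C7-C8 rises to a double bond, and C8, C7 and the oxygen on C7 are the ketene unit. C8-C5 drops to a single bond. The comparison is of electronic energies in the gas phase; a reaction energy is the difference between the separate, relaxed molecules of the two sides; the geometries come from B3LYP-D3(BJ)/def2-SVP and stay the same at both levels. This step's reaction energy is 42.1 kcal/mol at B3LYP-D3(BJ)/def2-SVP and 31.5 kcal/mol at ωB97M-V/def2-TZVP: a shift of -10.6 kcal/mol. In this class, with 226 steps counted, the shift has its median at -10.5 kcal/mol; -11.2 kcal/mol to -9.6 kcal/mol holds eight of ten; this step, one of those counted, lies inside that span. As to a further step of the class, the estimate of the reaction energy at ωB97M-V/def2-TZVP is the value at B3LYP-D3(BJ)/def2-SVP less 10.5 kcal/mol, give or take 0.9 kcal/mol (how far the span above reaches from its median); such a margin covers the move from one level to the other and says nothing of the error left at the second. Worked on this step, 42.1 kcal/mol less 10.5 kcal/mol makes 31.6 kcal/mol; the calculation at ωB97M-V/def2-TZVP has 31.5 kcal/mol; the difference, 0.1 kcal/mol, is inside the margin.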